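Notes to self, structures first: `c1c(CCCOc2c(cc(Cl)cc2)[C:9](=[CH2:1])n2cncc2)cccc1.C[CH:2]C>>n1(cncc1)[C:9](c1c(OCCCc2ccccc2)ccc(c1)Cl)[CH2:1][CH:2](C)C`. C9 carries the chloroaryl ring, with its ortho alkoxy group, and the imidazole ring through a nitrogen. C1 is the terminal methylene carbon, double-bonded to C9. C2 is the radical carbon of the isopropyl radical and carries two methyl groups. The step is an addition of a carbon radical at the methylene end of a vinyl arene. One bond forms, C1-C2, and C1-C9 drops to a single bond.

What to make of that from the drawing alone? The forecaster reasoned that attack at the open methylene end would give a strongly stabilised tertiary radical on C9. It expected an exothermic step and an early transition state. The forecaster argued that the ortho alkoxy group and the imidazole would keep the aryl ring twisted. It reasoned that only part of the benzylic stabilisation should reach the transition state. The forecaster thought the two methyl groups on C2 would add some cost and would also make the radical more electron-rich. The forecaster reasoned that free energy should raise the electronic barrier, because the transition state should be tighter than the bound partners. The forecaster reasoned that an early addition should leave the forming C1-C2 bond long, with C1 only beginning to pyramidalise.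

Now the geometry. In the reactant the calculation shows C1-C9 of length 1.33 Å at the start of the path. The computed saddle point has a C1-C2 distance of 2.31 Å in the transition structure, beside C1-C9 at 1.36 Å in the transition structure. The guess of 2.31 Å for C1-C2 proved right to the printed digit.

On to energies: values are gas-phase free energy (Grimme's treatment of low modes, 1 atm and 298 K), counted from the two partners' complex. The origin of the geometries and energies is OrbMol v2 (a neural network potential). How high is the step? The computation returns a barrier of 7.8 kcal/mol. The blind forecast of 7.0 kcal/mol for the barrier lay 0.8 kcal/mol too low. The start is one located arrangement of the partners, in one conformer, which need not be the lowest.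

And where does it end? The two minima differ by a -25.0 kcal/mol reaction energy, from one end of the path to the other. The product structure has C1-C2 of length 1.54 Å at the path's end, beside a C1-C9 distance of 1.50 Å at the path's product end. The potential imitates ωB97M-V/def2-TZVPD.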